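Start with what the drawing shows, taking the ethoxycarbonyl member as a reaction: `CCOC(=O)/[C:3]([CH:8]=[CH2:2])=[CH:5]/[CH:7]=[CH:1]\[CH3:9]>>CCOC(=O)[C:3](=[CH:8]/[CH3:2])/[CH:5]=[CH:7]\[CH:1]=[CH2:9]`. H9 leaves the methyl carbon C9 and arrives at the vinyl end C2: the H9-C9 bond breaks and the H9-C2 bond forms. Along the chain between them, C9-C1, C7-C5 and C3-C8 each rise to a double bond, and C1-C7, C5-C3 and C8-C2 each drop to a single bond. The trimethylsiloxy member, `[CH2:2]=[CH:8]/[C:3](=[CH:5]\[CH:7]=[CH:1]/[CH3:9])O[Si](C)(C)C`, has the same chain and differs in one group only. That group sits on C3, the place of the ethoxycarbonyl group in the first member. C3 carries neither end of the moving hydrogen. Two bonds separate C3 from C2, and four separate it from C9.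

What could a group at that distance do to the barrier? The forecaster reasoned that the ester group would gain delocalization in a coplanar chain and would give part of it up on twisting to bring C9 and C2 together. It reasoned that the trimethylsiloxy group would act as a strong pi donor and would loosen the C5-C3 double bond that would have to shift. The forecaster expected the trimethylsiloxy member to have the lower barrier, and it guessed how wide the gap would be.

Energies are given in electronic energy at ωB97M-V/def2-TZVP//B3LYP-D3(BJ)/def2-SVP in the gas phase, unless something else is named, and a barrier is counted from the reactant at its lowest located minimum. The direction of the difference: the blind forecast that the trimethylsiloxy member would have the lower barrier does not hold: the barrier in electronic energy above the reactant at its lowest located minimum at ωB97M-V/def2-TZVP//B3LYP-D3(BJ)/def2-SVP in the gas phase for the trimethylsiloxy member, 30.8 kcal/mol, is higher than that for the ethoxycarbonyl member, 25.8 kcal/mol. As for its size, the blind forecast of 2.0 kcal/mol for the gap by which the trimethylsiloxy member would lie below the other, both barriers taken in electronic energy above the reactant at its lowest located minimum at ωB97M-V/def2-TZVP//B3LYP-D3(BJ)/def2-SVP in the gas phase, came out 7.0 kcal/mol too large. How wide is the gap, then, from one member to the other? The barrier in electronic energy above the reactant at its lowest located minimum at ωB97M-V/def2-TZVP//B3LYP-D3(BJ)/def2-SVP in the gas phase of the trimethylsiloxy member lies 5.0 kcal/mol above that of the ethoxycarbonyl member.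

A difference in height says nothing yet about the transition states themselves, and the bonds that carry the hydrogen are the next thing to ask about. Any talk of progress needs a yardstick: by bond order is meant the Wiberg bond order in the IAO basis, by charge the IAO charge, at B3LYP-D3(BJ)/def2-SVP. Has H9-C2 outrun H9-C9 in the ethoxycarbonyl member? H9-C9 and H9-C2 are about equally far along at the transition state of the ethoxycarbonyl member. And with the other group on C3? H9-C9 and H9-C2 are about equally far along at the transition state of the trimethylsiloxy member. Do the two members part ways in the progress of these bonds, or in the charges on H9, C9 and C2? The two members are about the same in the share of its change in bond order that H9-C2 has made, the share of its change in bond order that H9-C9 has made, the charge on H9, the charge on C9 and the charge on C2, all at the transition state. Where on the path do the saddle points stand? The transition state is central in both members.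

Where does the step end in each member? The reaction energy in electronic energy between the separate, relaxed molecules of the two sides at ωB97M-V/def2-TZVP//B3LYP-D3(BJ)/def2-SVP in the gas phase for the ethoxycarbonyl member, -2.1 kcal/mol, is lower than that for the trimethylsiloxy member, 1.7 kcal/mol. Last comes the pair of barriers at the level of the geometries themselves: the barrier in electronic energy above the reactant at its lowest located minimum at B3LYP-D3(BJ)/def2-SVP in the gas phase for the trimethylsiloxy member, 24.7 kcal/mol, is higher than that for the ethoxycarbonyl member, 20.7 kcal/mol.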